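The bonds to account for in `C[SiH:4](C)[C:2](C1CC1)=[O:8]>>C[SiH:4](C)[O:8][C:2]C1CC1` are Si4-O8, which forms, and Si4-C2, which breaks. As drawn, from left to right, this step is a 1,2-shift of silicon from carbon to oxygen in an acylsilane. The reactant is an acylsilane: C2 is a carbonyl carbon with three neighbours, doubly bonded to terminal O8 and singly bonded to Si4 and to a carbon of a cyclopropyl ring. Si4 carries two methyl groups and one hydrogen atom in addition to C2. The product is a siloxycarbene. O8 now bridges Si4 and C2 as a two-coordinate oxygen. C2 has two neighbours as drawn, O8 and the cyclopropyl ring, and it bears no hydrogen atom. C2-O8 drops to a single bond. Neither side carries a formal charge on any atom. Each reaction energy is taken between the reactant and the product, each at its lowest located minimum; the energies are electronic, in the gas phase; the two levels differ in how the energy is computed, not in the structures: the geometries are those of B3LYP-D3(BJ)/def2-SVP. This step's reaction energy reads 21.9 kcal/mol at M06-2X/def2-TZVP and 22.6 kcal/mol at ωB97M-V/def2-TZVP: the reaction energy shifts by +0.7 kcal/mol. Within the class, over 105 counted steps, the shift has its median at +0.6 kcal/mol; +0.3 kcal/mol to +0.8 kcal/mol holds eight of ten; among those counted, this step lies inside that span. Given a further step of the class, the class's rule gives that step's reaction energy at ωB97M-V/def2-TZVP as the one at M06-2X/def2-TZVP plus 0.6 kcal/mol, allowing 0.3 kcal/mol (how far that span reaches from its median); such a margin covers the move from one level to the other and says nothing of the error left at the second. Applied to this step, the rule turns 21.9 kcal/mol into 22.5 kcal/mol (plus 0.6 kcal/mol), against 22.6 kcal/mol at ωB97M-V/def2-TZVP; the two values lie 0.1 kcal/mol apart, inside the margin.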